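Notes to self, reading the drawing: `C[B:3](C)[CH2:1]/[CH:7]=[CH:4]\c1ccc(C#N)cc1>>C[B:3](C)[C@@H:4](c1ccc(C#N)cc1)[CH:7]=[CH2:1]`. On the left, B3 carries two methyl groups and sits on C1, a methylene end. C1 is joined to C7, and C7 is double-bonded to C4, which bears the aryl ring with its para cyano group. On the right, B3 sits on C4, next to that ring, and C7 carries the double bond to C1. As drawn, B3-C4 forms and B3-C1 breaks, C1-C7 rises to a double bond and C7-C4 drops to a single bond.

As drawn, from left to right, this step is a 1,3-borotropic shift of an allylboron compound.

The forecaster pictured boron bridging C1 and C4 at once in a cyclic arrangement. It reasoned that this bridge would be the transition state of a single event, so both bonds at B3 should change in the same region of the path, in one stage. The forecaster argued that the double bond of the reactant would enjoy conjugation with the ring, and that the vinyl group on the other side would have lost it. It concluded that the right-hand side should lie above the left, so the transition state should be late. The forecaster thought the cyano-bearing ring would make C4 a less eager partner for boron, and that this should raise the barrier.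

Now the path itself. Barriers are counted from the minimum at the reactant end of the path; unless something else is named they are given in electronic energy, in the gas phase, at B3LYP-D3(BJ)/def2-SVP. Also, the bond orders are of Wiberg's kind, in the IAO basis and the charges are IAO charges.

Where does the transition state lie? The transition state comes at 55% of the stretch of the path in which the bonds change. The blind forecast that the transition state would be late does not hold: judged by how far the bond changes have come, the transition state is central.

For B3 between C4 and C1, 55% into the stretch of the path in which the bonds change, the electronic energy at B3LYP-D3(BJ)/def2-SVP in the gas phase stands at 15.9 kcal/mol above the minimum at the reactant end of the path; B3-C4 is 1.85 Å long (bond order 0.55), B3-C1 is 1.86 Å long (0.54). The calculation gives a 15.9 kcal/mol barrier in electronic energy above the minimum at the reactant end of the path at B3LYP-D3(BJ)/def2-SVP in the gas phase. Beside it stands a 12.9 kcal/mol barrier in electronic energy above the minimum at the reactant end of the path at ωB97M-V/def2-TZVP//B3LYP-D3(BJ)/def2-SVP in the gas phase. On the height of the climb, the blind forecast of 16.0 kcal/mol for the barrier in electronic energy above the minimum at the reactant end of the path at B3LYP-D3(BJ)/def2-SVP in the gas phase lies 0.1 kcal/mol over the calculated value and counts as a hit.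

Do B3-C4 and B3-C1 change together or one after the other? B3-C4 is half changed at 49% of the stretch of the path in which the bonds change, and B3-C1 is half changed at 57% of that stretch. The blind forecast that the two bonds would change together along the path has the numbers leaning against it: they put B3-C4 ahead, though not by enough on every measure for a firm call.

As for the shape of the path, the forecast that the path would run in one stage does not hold: the path runs in two stages through a single transition state, with no minimum between them.

Now the two bonds at B3 once more: 99% into the stretch of the path in which the bonds change, the electronic energy at B3LYP-D3(BJ)/def2-SVP in the gas phase stands at 7.4 kcal/mol above the minimum at the reactant end of the path; B3-C4 is 1.61 Å long (bond order 0.88), B3-C1 is 2.59 Å long (0.13).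

The point at 99% of that stretch is not the path's end: its energy stands 2.9 kcal/mol above the minimum at the product end of the path. This step comes with a reaction energy in electronic energy between the minima at the two ends of the path at B3LYP-D3(BJ)/def2-SVP in the gas phase that comes to 4.5 kcal/mol.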